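Which bonds have to be made and broken in `CC[C:4]#[N+:5][CH2-:3].CC(C)(C)[C:1]#[CH:8]>>CC[C:4]1=[N:5][CH2:3][C:1](C(C)(C)C)=[CH:8]1`?

The step drawn here, read from left to right, is a 1,3-dipolar cycloaddition of a nitrile ylide to an alkyne. Two bonds have to be made, C4-C8 and C3-C1, and none of the drawn bonds breaks. Let us take the molecules in turn. The nitrile ylide `[CH2-:3][N+:5]#[C:4]CC` is an open chain: C3 is a methylene end with a formal negative charge, it is bonded to N5, which has a formal positive charge, and N5 is triple-bonded to C4, which carries an ethyl group. The alkyne `[CH:8]#[C:1]C(C)(C)C` has C1 and C8 as its two triple-bonded carbons: C1 carries a tert-butyl group and C8 carries one hydrogen. In the product `CC[C:4]1=[N:5][CH2:3][C:1](C(C)(C)C)=[CH:8]1` the two new bonds close a five-membered ring of C4, N5, C3, C1 and C8, and no formal charge remains. C8-C1 is a double bond in that ring, and the carbon-nitrogen triple bond of the ylide is a double bond there as well.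

The barriers told here are electronic energies, all at B3LYP-D3(BJ)/def2-SVP; nothing was optimised in a solvent model: the gas-phase geometries are kept, and the energy in such a model is computed on them as they are; each barrier stands above the separated molecules. In the gas phase this step's barrier is 7.3 kcal/mol; in a conductor-like polarizable continuum model of acetonitrile it is 9.0 kcal/mol; that makes a shift of +1.7 kcal/mol. With 305 steps of this class counted, the shifts centre on a median of +1.8 kcal/mol, with eight of ten inside +1.1 kcal/mol to +2.6 kcal/mol; this step is one of the counted; it lies within that span. When a further step of the class is taken up, to get the barrier in the conductor-like model of acetonitrile, add 1.8 kcal/mol to the one in the gas phase; the margin that goes with the estimate is 0.8 kcal/mol, the span's greatest distance from the median; no error of a continuum model is in that margin, only the spread of the shift. With this step's own numbers the rule reads 7.3 kcal/mol plus 1.8 kcal/mol, or 9.1 kcal/mol, and the calculation in the conductor-like model of acetonitrile has 9.0 kcal/mol, so that 0.1 kcal/mol lies between the two, inside the margin; had nothing been added, 1.7 kcal/mol would lie between the two.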